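Note to self, read the drawing before anything else: `C=C/[C:5](c1ccc([N+](=O)[O-])cc1)=[CH:1]\[CH:9]=[CH:4]/[CH3:3]>>C=C[C@@H:5](c1ccc([N+](=O)[O-])cc1)/[CH:1]=[CH:9]\[CH:4]=[CH2:3]`. On the left, C5 carries the para-nitrophenyl ring and a vinyl group and is double-bonded to C1. C1 is joined to C9, C9 is double-bonded to C4, and C4 ends in the methyl carbon C3, which bears H3. On the right, the former H3 sits on C5, so C5 bears the hydrogen, the ring and the vinyl group, and C3 has become a methylene end. Reading across, H3-C5 forms and H3-C3 breaks. C3-C4 rises to a double bond, C9-C1 rises to a double bond, C4-C9 drops to a single bond and C1-C5 drops to a single bond.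

The step drawn here, read from left to right, is a [1,5]-sigmatropic hydrogen shift.

What I want from this step: how high is the saddle point, what does the reaction energy come to, and how far do those two numbers differ from one level to the next? The saddle point and the minima on both sides were optimised once, at B3LYP-D3(BJ)/def2-SVP, and every other level here is a single point on those geometries. The level is B3LYP-D3(BJ)/def2-SVP in the gas phase and the energies are given in electronic energy, unless something else is named; a barrier is counted from the reactant at its lowest located minimum.

Start with the level that produced the structures. H3, on its way from C3 to C5, meets a barrier of 40.8 kcal/mol in electronic energy above the reactant at its lowest located minimum at B3LYP-D3(BJ)/def2-SVP in the gas phase. For the two sides of the drawing, the calculation has a reaction energy in electronic energy between the separate, relaxed molecules of the two sides at B3LYP-D3(BJ)/def2-SVP in the gas phase that comes to 10.8 kcal/mol.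

Next, take the dispersion term away and keep the basis set. On those geometries there is a barrier of 43.6 kcal/mol in electronic energy above the reactant at its lowest located minimum at B3LYP/def2-SVP//B3LYP-D3(BJ)/def2-SVP in the gas phase. For the two sides it has a reaction energy in electronic energy between the separate, relaxed molecules of the two sides at B3LYP/def2-SVP//B3LYP-D3(BJ)/def2-SVP in the gas phase that comes to 11.2 kcal/mol. At B3LYP-D3(BJ)/def2-SVP, in electronic energy, the D3(BJ) dispersion term lowers the barrier, counted from the reactant at its lowest located minimum, by 2.8 kcal/mol.

Now put the dispersion term back and swap the basis set. On the same geometries there is a barrier of 42.4 kcal/mol in electronic energy above the reactant at its lowest located minimum at B3LYP-D3(BJ)/6-31G(d)//B3LYP-D3(BJ)/def2-SVP in the gas phase. The two sides are separated by a reaction energy in electronic energy between the separate, relaxed molecules of the two sides at B3LYP-D3(BJ)/6-31G(d)//B3LYP-D3(BJ)/def2-SVP in the gas phase that comes to 11.8 kcal/mol. Set against B3LYP-D3(BJ)/def2-SVP, B3LYP-D3(BJ)/6-31G(d)//B3LYP-D3(BJ)/def2-SVP raises the barrier, counted from the reactant at its lowest located minimum, by 1.6 kcal/mol, both in electronic energy in the gas phase.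

Then come two single points that share one functional and differ in basis set. On those geometries the first of them shows a barrier of 42.9 kcal/mol in electronic energy above the reactant at its lowest located minimum at M06-2X/6-31G(d)//B3LYP-D3(BJ)/def2-SVP in the gas phase. Its two sides are separated by a reaction energy in electronic energy between the separate, relaxed molecules of the two sides at M06-2X/6-31G(d)//B3LYP-D3(BJ)/def2-SVP in the gas phase that comes to 9.8 kcal/mol. Set against B3LYP-D3(BJ)/def2-SVP, M06-2X/6-31G(d)//B3LYP-D3(BJ)/def2-SVP raises the barrier, counted from the reactant at its lowest located minimum, by 2.1 kcal/mol, both in electronic energy in the gas phase.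

On the same geometries the second shows a barrier of 42.1 kcal/mol in electronic energy above the reactant at its lowest located minimum at M06-2X/6-311+G(d,p)//B3LYP-D3(BJ)/def2-SVP in the gas phase. For its two sides there is a reaction energy in electronic energy between the separate, relaxed molecules of the two sides at M06-2X/6-311+G(d,p)//B3LYP-D3(BJ)/def2-SVP in the gas phase that comes to 8.0 kcal/mol. Set against B3LYP-D3(BJ)/def2-SVP, M06-2X/6-311+G(d,p)//B3LYP-D3(BJ)/def2-SVP raises the barrier, counted from the reactant at its lowest located minimum, by 1.3 kcal/mol, both in electronic energy in the gas phase.

Last comes one further functional, with the dispersion term and the basis set of the level that produced the structures. On those geometries there is a barrier of 38.9 kcal/mol in electronic energy above the reactant at its lowest located minimum at PBE0-D3(BJ)/def2-SVP//B3LYP-D3(BJ)/def2-SVP in the gas phase. Its two sides are separated by a reaction energy in electronic energy between the separate, relaxed molecules of the two sides at PBE0-D3(BJ)/def2-SVP//B3LYP-D3(BJ)/def2-SVP in the gas phase that comes to 10.9 kcal/mol. Set against B3LYP-D3(BJ)/def2-SVP, PBE0-D3(BJ)/def2-SVP//B3LYP-D3(BJ)/def2-SVP lowers the barrier, counted from the reactant at its lowest located minimum, by 1.9 kcal/mol, both in electronic energy in the gas phase.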